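`Cc1cc(-c2cccc(C(F)(F)F)c2)c[n:6][c:7]1[N:4]=[N+:1]=[N-:3]`

Start with the drawing and trust nothing else yet. A pyridine ring carries the azide group on C7, and C7 sits directly next to the ring nitrogen N6. The other ring neighbour of C7 bears a methyl group, and elsewhere on the ring stands a phenyl ring with a trifluoromethyl group. The azide chain runs from C7 through N4 and N1 to N3, its free end.

What does the drawing ask to happen? The reaction is `Cc1cc(-c2cccc(C(F)(F)F)c2)c[n:6][c:7]1[N:4]=[N+:1]=[N-:3]>>Cc1cc(-c2cccc(C(F)(F)F)c2)c[n:6]2[c:7]1[n:4][n:1][n:3]2`.

As drawn, from left to right, this step is an azide-tetrazole ring closure.

One bond is drawn as new: N6-N3 forms, joining the free end of the chain to the ring nitrogen. C7-N4 gains double-bond character. The product holds a five-membered ring fused to the six-membered ring.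

Two questions stay open. How high is the saddle point on the way to that ring, and does the answer survive a change of the method behind it? A height means nothing until its terms are stated, and they come here: the level is ωB97M-V/def2-TZVP//B3LYP-D3(BJ)/def2-SVP in the gas phase, the energies are given in electronic energy and a barrier is counted from the reactant at its lowest located minimum, unless something else is named.

On those terms, the calculation finds a 19.8 kcal/mol barrier in electronic energy above the reactant at its lowest located minimum at ωB97M-V/def2-TZVP//B3LYP-D3(BJ)/def2-SVP in the gas phase.

That is one number from one level. What has to be tested next is whether it stays put when the structures stay and only the energy evaluation changes. Keeping the structures of the saddle point and of the minima on both sides as B3LYP-D3(BJ)/def2-SVP gave them, the barrier in electronic energy above the reactant at its lowest located minimum in the gas phase is 20.2 kcal/mol at B3LYP-D3(BJ)/def2-SVP, 22.3 kcal/mol at M06-2X/6-311+G(d,p), 19.6 kcal/mol at PBE0-D3(BJ)/def2-TZVP, 20.6 kcal/mol at ωB97X-D/6-311+G(d,p) and 19.8 kcal/mol at ωB97M-V/def2-TZVP.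

A list of values still leaves open how each one stands against the level that made the geometries. Take them one at a time: in electronic energy in the gas phase, the change from B3LYP-D3(BJ)/def2-SVP to M06-2X/6-311+G(d,p)//B3LYP-D3(BJ)/def2-SVP raises the barrier, counted from the reactant at its lowest located minimum, by 2.1 kcal/mol.

The next comparison asks the same thing of a second level. In electronic energy in the gas phase, the change from B3LYP-D3(BJ)/def2-SVP to PBE0-D3(BJ)/def2-TZVP//B3LYP-D3(BJ)/def2-SVP moves the barrier, counted from the reactant at its lowest located minimum, by 0.6 kcal/mol: the two values count as about the same.

One comparison remains. In electronic energy in the gas phase, the change from B3LYP-D3(BJ)/def2-SVP to ωB97X-D/6-311+G(d,p)//B3LYP-D3(BJ)/def2-SVP moves the barrier, counted from the reactant at its lowest located minimum, by 0.4 kcal/mol: the two values count as about the same.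

The saddle point is only the pass, and a sceptic still wants to see the far side. Where does the step lead, once the ring has closed?

The step has a reaction energy that comes to -5.1 kcal/mol in electronic energy between the minima at the two ends of the path at ωB97M-V/def2-TZVP//B3LYP-D3(BJ)/def2-SVP in the gas phase.

The step also shows a reaction energy that comes to 1.1 kcal/mol in electronic energy between the minima at the two ends of the path at B3LYP-D3(BJ)/def2-SVP in the gas phase.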